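At the transition state of this step, which new bond has come further, the one to boron or the one to chlorine? The step as drawn: `Brc1ccc(C[C:8]#[CH:5])cc1.Cl[B:9](Cl)[Cl:2]>>Cl[B:9](Cl)/[CH:5]=[C:8](/Cc1ccc(Br)cc1)[Cl:2]`. The step drawn here, read from left to right, is a haloboration of an alkyne, boron and the halogen adding to one side over four centres. Partner A is `[CH:5]#[C:8]Cc1ccc(Br)cc1`, which bears C5 and C8, and partner B is `Cl[B:9](Cl)[Cl:2]`, which bears Cl2 and B9.

Reading the drawing: C5 is the terminal alkyne carbon and keeps its hydrogen. C8 is the internal alkyne carbon and carries the methylene group, which links to a benzene ring with bromine in the para position. Nothing is drawn as changing at the bromine or in the ring. Boron in partner B carries three chlorines and nothing else. On the right, B9 keeps two chlorines and sits on C5, while C8 carries Cl2 and the methylene group. Two bonds form, C5-B9 and C8-Cl2, and one breaks, B9-Cl2. C5-C8 is drawn triple on the left and double on the right. Open questions: how far has each of these bonds come at the saddle point, which partner gives electrons, how high is the climb, and where does the step end?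

Bond orders are Wiberg bond orders in the IAO basis and charges are IAO charges, at B3LYP-D3(BJ)/def2-SVP. The optimised saddle point shows C5-B9 at 1.66 Å and C8-Cl2 at 2.47 Å and B9-Cl2 at 1.95 Å at the transition state. For scale, the path ends with a C5-B9 distance of 1.54 Å at the product end of the path and a C8-Cl2 distance of 1.74 Å. The bond that breaks starts from a B9-Cl2 distance of 1.75 Å at the reactant end of the path.

Now the two new bonds. At the transition state, C8-Cl2 is less advanced than C5-B9, because the bond order of C8-Cl2 at the transition state, 0.24, is smaller than that of C5-B9, 0.74. In terms of progress, C5-B9 has covered 68% of the way to its product bond order at the transition state, and C8-Cl2 has covered 22% of the way to its product bond order. And the bond that has to break? B9-Cl2 has covered 35% of the way to its product bond order, and at the transition state, C5-B9 is further along than B9-Cl2. Where does the saddle point lie between the two ends? The three forming and breaking bonds have made 42% of their change in bond order on average at the transition state, and this is a central transition state.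

Which partner gives electrons? Partner A has given up 0.37 e of charge at the transition state, and partner B has taken up 0.37 e of charge at the transition state. How does the charge sit on the two alkyne carbons? The internal carbon shows a charge of -0.02 e on C8 at the reactant end of the path beside a charge of 0.22 e on C8 at the transition state. The terminal carbon shows a charge of -0.23 e on C5 at the reactant end of the path beside a charge of -0.23 e on C5 at the transition state.

What moves in the mode that crosses the saddle? The structure has a single imaginary frequency of 246i cm-1, and C8-Cl2 makes up 80% of the stretching of the three forming and breaking bonds in the imaginary mode.

Now the energy. Energies are given in free energy (harmonic, 1 atm) at ωB97M-V/def2-TZVP//B3LYP-D3(BJ)/def2-SVP in the gas phase and a barrier is counted from the complex of the two partners, unless something else is named. For the climb, the calculation gives a 19.9 kcal/mol barrier at ωB97M-V/def2-TZVP//B3LYP-D3(BJ)/def2-SVP in the gas phase, in free energy (harmonic, 1 atm), above the complex of the two partners. Where does the step end? The computed path closes with a reaction energy of -11.0 kcal/mol at ωB97M-V/def2-TZVP//B3LYP-D3(BJ)/def2-SVP in the gas phase, in free energy (harmonic, 1 atm), between the minima at the two ends of the path.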